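Look at the ring in `O=[S@:8]1[O:6][CH2:7][CH:9]=[CH:5][C@@H:4]1c1ccc(Br)cc1` and at what hangs on it. C4 carries the para-bromophenyl group and is bonded straight to the sulfur, S8, which also holds a doubly bonded oxygen outside the ring. C4 is also bonded to C5, and C5 and C9 are the two carbons of the ring double bond. C7 is a plain methylene between C9 and the ring oxygen O6, and O6 is bonded to S8, which completes a six-membered ring.

The step as drawn is `O=[S@:8]1[O:6][CH2:7][CH:9]=[CH:5][C@@H:4]1c1ccc(Br)cc1>>O=[S:8]=[O:6].Brc1ccc(/[CH:4]=[CH:5]/[CH:9]=[CH2:7])cc1`. The step drawn here, read from left to right, is a retro-hetero-Diels-Alder loss of sulfur dioxide from a sultine to a diene.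

Two bonds break, C4-S8 and C7-O6. C5-C9 drops to a single bond, while C4-C5, C9-C7 and O6-S8 each rise to a double bond. The aryl group stays on C4, now one end of the diene, and C7 becomes the methylene at the other end.

The saddle point and the minima on both sides were optimised at B3LYP-D3(BJ)/def2-SVP. The transition state is exo, with the reacting atoms in a ring of six atoms. How high is the barrier to losing sulfur dioxide here, what is the reaction energy, and how much do those two numbers depend on the level?

Barriers are counted from the reactant at its lowest located minimum; unless something else is named they are given in electronic energy, in the gas phase, at B3LYP-D3(BJ)/def2-SVP. On the optimised structures, the calculation has a 17.7 kcal/mol barrier in electronic energy above the reactant at its lowest located minimum at B3LYP-D3(BJ)/def2-SVP in the gas phase. For the overall step it has a reaction energy in electronic energy between the separate, relaxed molecules of the two sides at B3LYP-D3(BJ)/def2-SVP in the gas phase that comes to 11.4 kcal/mol.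

Every other level here is a single point on those structures. Begin with B3LYP/def2-SVP, which keeps the basis set of the geometry's level. The step there shows a 16.9 kcal/mol barrier in electronic energy above the reactant at its lowest located minimum at B3LYP/def2-SVP//B3LYP-D3(BJ)/def2-SVP in the gas phase. Overall, the calculation places it at a reaction energy in electronic energy between the separate, relaxed molecules of the two sides at B3LYP/def2-SVP//B3LYP-D3(BJ)/def2-SVP in the gas phase that comes to 2.3 kcal/mol. Set against B3LYP-D3(BJ)/def2-SVP, B3LYP/def2-SVP//B3LYP-D3(BJ)/def2-SVP moves the barrier, counted from the reactant at its lowest located minimum, by 0.8 kcal/mol, which counts as about the same, both in electronic energy in the gas phase.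

Next comes B3LYP-D3(BJ)/6-31G(d), where the basis set is the thing that differs. Computed this way, the step has a 17.3 kcal/mol barrier in electronic energy above the reactant at its lowest located minimum at B3LYP-D3(BJ)/6-31G(d)//B3LYP-D3(BJ)/def2-SVP in the gas phase. Its overall figure is a reaction energy in electronic energy between the separate, relaxed molecules of the two sides at B3LYP-D3(BJ)/6-31G(d)//B3LYP-D3(BJ)/def2-SVP in the gas phase that comes to 9.8 kcal/mol. Set against B3LYP-D3(BJ)/def2-SVP, B3LYP-D3(BJ)/6-31G(d)//B3LYP-D3(BJ)/def2-SVP moves the barrier, counted from the reactant at its lowest located minimum, by 0.4 kcal/mol, which counts as about the same, both in electronic energy in the gas phase.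

Then a different functional and a different basis set arrive in one move, with M06-2X/def2-TZVP. The loss of sulfur dioxide now shows a 25.1 kcal/mol barrier in electronic energy above the reactant at its lowest located minimum at M06-2X/def2-TZVP//B3LYP-D3(BJ)/def2-SVP in the gas phase. The overall step shows a reaction energy in electronic energy between the separate, relaxed molecules of the two sides at M06-2X/def2-TZVP//B3LYP-D3(BJ)/def2-SVP in the gas phase that comes to 7.6 kcal/mol. Set against B3LYP-D3(BJ)/def2-SVP, M06-2X/def2-TZVP//B3LYP-D3(BJ)/def2-SVP raises the barrier, counted from the reactant at its lowest located minimum, by 7.4 kcal/mol, both in electronic energy in the gas phase.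

ωB97M-V/def2-TZVP holds on to that basis set and brings in another functional. The calculation gives a 25.9 kcal/mol barrier in electronic energy above the reactant at its lowest located minimum at ωB97M-V/def2-TZVP//B3LYP-D3(BJ)/def2-SVP in the gas phase. For the overall step it lists a reaction energy in electronic energy between the separate, relaxed molecules of the two sides at ωB97M-V/def2-TZVP//B3LYP-D3(BJ)/def2-SVP in the gas phase that comes to 6.2 kcal/mol. Set against B3LYP-D3(BJ)/def2-SVP, ωB97M-V/def2-TZVP//B3LYP-D3(BJ)/def2-SVP raises the barrier, counted from the reactant at its lowest located minimum, by 8.2 kcal/mol, both in electronic energy in the gas phase.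

The final single point gives the step a 27.5 kcal/mol barrier in electronic energy above the reactant at its lowest located minimum at ωB97X-D/def2-SVP//B3LYP-D3(BJ)/def2-SVP in the gas phase. Overall it stands at a reaction energy in electronic energy between the separate, relaxed molecules of the two sides at ωB97X-D/def2-SVP//B3LYP-D3(BJ)/def2-SVP in the gas phase that comes to 13.8 kcal/mol. Set against B3LYP-D3(BJ)/def2-SVP, ωB97X-D/def2-SVP//B3LYP-D3(BJ)/def2-SVP raises the barrier, counted from the reactant at its lowest located minimum, by 9.8 kcal/mol, both in electronic energy in the gas phase.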